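`Brc1ccc([C:6](c2ccc(Br)cc2)=[O+:2][O-:1])cc1.[OH2:3]`

Which of C6-O3, O1-H3 and O3-H3 have to be made, which has to be broken, and what do the two sides of `Brc1ccc([C:6](c2ccc(Br)cc2)=[O+:2][O-:1])cc1.[OH2:3]>>Brc1ccc([C:6](c2ccc(Br)cc2)([O:2][OH:1])[OH:3])cc1` consist of? As drawn, from left to right, this step is an addition of the O-H bond of a single water or alcohol molecule across a carbonyl oxide, computed in the gas phase.

C6-O3 and O1-H3 have to be made, and O3-H3 has to be broken. The left side holds two molecules. One is the carbonyl oxide, a neutral molecule drawn with separated formal charges: plus on the inner oxygen O2, minus on the terminal oxygen O1. Its carbon C6 bears two para-bromophenyl rings. The other molecule is water, with O3 as its oxygen and H3 as the one of its two hydrogens that moves.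

The atoms C6, O2 and O1 make up the three-atom chain that takes up the water. O3 and H3 end on opposite ends of that chain: O3 on the carbon C6, the former H3 on the terminal oxygen O1. With the new bond C6-O3, the carbon C6, drawn with three neighbours on the left, has four on the right. C6-O2 drops to a single bond. O3 enters the product as a hydroxy group on C6, and O2, O1 and H3 make up a hydroperoxy group on the same carbon. The right side is one molecule, a hydroxy hydroperoxide, drawn with all its atoms formally uncharged.

Both reaction energies are taken between the separate, relaxed molecules of the two sides, the reactant side's energy being taken off the product side's; the class is one in which two molecules become one; the geometries, the harmonic frequencies and the energies all come from one level, B3LYP-D3(BJ)/def2-SVP in the gas phase. For this step the calculation gives a reaction energy of -40.5 kcal/mol in electronic energy and of -36.7 kcal/mol with zero-point energy: its correction is +3.8 kcal/mol. Every vibration keeps some energy even at absolute zero, its zero-point energy; two molecules end as one, so free motion has turned into further vibrations, and the product side holds more zero-point energy. Over 22,029 computed steps of every class in which two molecules become one (up to 28 non-hydrogen atoms), the corrections centre on a median of +4.5 kcal/mol, with four in five between +3.4 kcal/mol and +5.6 kcal/mol; without a class to go by, the estimate is the electronic reaction energy plus 4.5 kcal/mol, give or take 1.1 kcal/mol. That count is mostly of cycloadditions, though, and a whole class of any kind can lie outside its margin. The 95 steps counted for this class have their median correction at +3.7 kcal/mol, and four in five of the corrections lie between +2.9 kcal/mol and +4.9 kcal/mol; the step told here stands inside that range. On a further step of the class the estimate of the reaction energy with zero-point energy is its electronic reaction energy plus 3.7 kcal/mol, give or take 1.2 kcal/mol (how far that range reaches from its median); the two margins come from how far the corrections scatter; the error of the level itself is in neither. Worked on this step, the rule by the count of molecules gives -36.0 kcal/mol; computed: -36.7 kcal/mol; 0.7 kcal/mol apart, inside the count's margin of 1.1 kcal/mol. The class's rule on this step: -40.5 kcal/mol plus 3.7 kcal/mol gives -36.8 kcal/mol, 0.1 kcal/mol from the computed -36.7 kcal/mol, inside the class's margin of 1.2 kcal/mol; here the class's rule comes nearer.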